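For the step `C[c:4]1[n:6][n:8](-c2c(F)c(F)c(F)c(F)c2F)[c:7](=O)[o:9]1>>C[C:4]#[N+:6][N-:8]c1c(F)c(F)c(F)c(F)c1F.O=[C:7]=[O:9]`, how far along its path does the saddle point lie, how does that go with the reaction energy inside the class and from class to class, and does this step go with its class?

Between the labelled atoms no new bond has to be made; two bonds have to be broken, C4-O9 and N8-C7, and two that stay, C4-N6 and C7-O9, gain bond order. The step drawn here, read from left to right, is a loss of carbon dioxide from a 1,3,4-oxadiazol-2(3H)-one to a nitrile imine.

The reactant is a five-membered ring of two carbons, two nitrogens and one oxygen. Going round it, C4 is bonded to N6, N6 to N8, N8 to C7, C7 to O9, and O9 back to C4. Each ring atom can be read in turn. C4 carries a methyl group. N6 carries no substituent. N8 carries a pentafluorophenyl group, a benzene ring whose five remaining carbons each bear a fluorine, so that fluorines stand on both ring carbons next to the one bonded to N8. C7 carries a carbonyl oxygen outside the ring, and O9 is the ring oxygen, with no substituent.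

With C4-O9 and N8-C7 broken, the ring is cut at two places and two molecules result. One contains C7, O9 and the carbonyl oxygen: this is carbon dioxide, where C7 is doubly bonded to each oxygen, so C7-O9 rises to a double bond. The other is an open chain that contains C4, N6 and N8 and keeps both substituents: the methyl group stays on C4 and the pentafluorophenyl group stays on N8. In this chain C4-N6 is drawn as a triple bond, N6 bears a formal positive charge and N8 a formal negative charge, and the two charges balance. The nitrogen-nitrogen bond is present on both sides of the arrow. Nothing enters from outside the molecule: one molecule goes in and two come out. The two bonds to watch along the path are the breaking ones, C4-O9 and N8-C7.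

A bond's progress is the share made of its change in Wiberg bond order from end to end of the path; the energies, electronic, in the gas phase, at B3LYP-D3(BJ)/def2-SVP, count from the minimum at the reactant end of the path. The step has a barrier of 50.9 kcal/mol and a reaction energy of +33.1 kcal/mol. The saddle point in numbers: C4-O9 2.28 Å (bond order 0.16) and N8-C7 1.76 Å (bond order 0.51). The 44 steps of its class, computed alike, have a median of 70% for how far the two breaking bonds have come at the saddle point, and eight of ten lie between 68% and 70%; here it is 69% on the mean: this step lies at the lower edge of that span, within a point of its end. These steps split at their median reaction energy, +37.1 kcal/mol: the less uphill half has its saddle points at a median of 70%, the other half at 70%: within a point of each other: in this class the two halves do not part; this step is of the less uphill half. Its class beside two others computed alike, in the order of their median reaction energies; each gives that median and the median of how far the bonds have come at the saddle points: 74 steps of the kind an oxidation of a sulfide or thiophene at sulfur by a peracid: -41.7 kcal/mol, 26%; 96 steps of the kind a Wolff rearrangement: -23.2 kcal/mol, 40%; this step's own class, 44 steps: +37.1 kcal/mol, 70%. In 98 of every 100 steps of this step's class the bond that stands in C4-O9's place is further along at the saddle point than the one in N8-C7's, in 0 the other way round; in 2 the two are level or no call can be made; in this step C4-O9 is the further along. In this step's class the bonds have come within 2 points of the class's median in eight of ten or more of the steps: so much to allow for on a next step of the class. At the more reliable ωB97M-V/def2-TZVP the median reaction energy for the oxidation of a sulfide or thiophene at sulfur by a peracid would be about -52 kcal/mol in place of -41.7 kcal/mol. At ωB97M-V/def2-TZVP the median reaction energy for the Wolff rearrangement would be about -33 kcal/mol in place of -23.2 kcal/mol.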